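`C[B:1](C)[C@H:6]1[CH:9]=[CH:7][CH:5]=[C:8]1F`

Notes on this step, for later. The dimethylboryl group sits on C6, the one saturated ring carbon, which also carries a hydrogen. C6 has two ring neighbours: C8, which bears the fluorine, and C9, which bears a hydrogen. The ring has five carbons, with double bonds between C9 and C7 and between C5 and C8. As drawn: `C[B:1](C)[C@H:6]1[CH:9]=[CH:7][CH:5]=[C:8]1F>>C[B:1](C)[C@@H:9]1[CH:6]=[C:8](F)[CH:5]=[CH:7]1`

As drawn, from left to right, this step is a [1,5]-sigmatropic shift of a boryl group around a cyclopentadiene ring.

B1-C9 forms and B1-C6 breaks. C6-C8 rises to a double bond and C7-C5 gains double-bond character, while C9-C7 and C5-C8 each drop to a single bond.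

From the structures one would expect the empty p orbital on boron to overlap with the diene pi system at a bridging transition state. The forecaster pictured B1 bonded partly to both C6 and C9 there. The forecaster concluded that the migration should be facile. The forecaster judged the fluorine to decide the thermodynamics. The forecaster reasoned that fluorine at the diene end in the reactant would gain some stabilisation from the nearby boron. The forecaster argued that an internal C8 in the product would conjugate its fluorine less well and hold it farther from boron. The forecaster concluded that the product should be less stable than the reactant and that the barrier should be a little above that of a degenerate shift.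

Time to count energies: the level is ωB97M-V/def2-TZVP//B3LYP-D3(BJ)/def2-SVP in the gas phase and the energies are given in electronic energy, unless something else is named; a barrier is counted from the reactant at its lowest located minimum. For this shift the calculation finds a barrier in electronic energy above the reactant at its lowest located minimum at ωB97M-V/def2-TZVP//B3LYP-D3(BJ)/def2-SVP in the gas phase that comes to 3.1 kcal/mol. The blind forecast of 12.0 kcal/mol for the barrier in electronic energy above the reactant at its lowest located minimum at ωB97M-V/def2-TZVP//B3LYP-D3(BJ)/def2-SVP in the gas phase lies 8.9 kcal/mol over the calculated value.

Zero-point energy comes next, with a barrier in electronic energy with zero-point energy above the reactant at its lowest located minimum at ωB97M-V/def2-TZVP//B3LYP-D3(BJ)/def2-SVP in the gas phase that comes to 3.1 kcal/mol. Enthalpy brings a barrier in enthalpy above the reactant at its lowest located minimum at ωB97M-V/def2-TZVP//B3LYP-D3(BJ)/def2-SVP in the gas phase that comes to 2.5 kcal/mol. Harmonic free energy gives a barrier in free energy (harmonic, 1 atm) above the reactant at its lowest located minimum at ωB97M-V/def2-TZVP//B3LYP-D3(BJ)/def2-SVP in the gas phase that comes to 4.4 kcal/mol.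

Grimme's treatment of low modes gives each vibration an entropy between that of a harmonic oscillator and that of a free rotor, closer to the rotor the softer the vibration, while zero-point energy and enthalpy stay harmonic. Treated that way, the step has a barrier in free energy (low modes after Grimme, 1 atm) above the reactant at its lowest located minimum at ωB97M-V/def2-TZVP//B3LYP-D3(BJ)/def2-SVP in the gas phase that comes to 3.9 kcal/mol.

Then the standard state. The harmonic treatment gives a barrier in free energy (harmonic, 1 M) above the reactant at its lowest located minimum at ωB97M-V/def2-TZVP//B3LYP-D3(BJ)/def2-SVP in the gas phase that comes to 4.4 kcal/mol. The low-mode treatment gives a barrier in free energy (low modes after Grimme, 1 M) above the reactant at its lowest located minimum at ωB97M-V/def2-TZVP//B3LYP-D3(BJ)/def2-SVP in the gas phase that comes to 3.9 kcal/mol.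

Where does the count start? The minimum at the reactant end of the path is a starting point of its own, and the calculation has a barrier in electronic energy above the minimum at the reactant end of the path at ωB97M-V/def2-TZVP//B3LYP-D3(BJ)/def2-SVP in the gas phase that comes to 3.1 kcal/mol.

Now where the step leads. The path ends with a reaction energy of -0.1 kcal/mol in electronic energy between the minima at the two ends of the path at ωB97M-V/def2-TZVP//B3LYP-D3(BJ)/def2-SVP in the gas phase. The two sides show a reaction energy of -0.1 kcal/mol in electronic energy between the separate, relaxed molecules of the two sides at ωB97M-V/def2-TZVP//B3LYP-D3(BJ)/def2-SVP in the gas phase. The path also has a reaction energy of 0.1 kcal/mol in electronic energy between the minima at the two ends of the path at B3LYP-D3(BJ)/def2-SVP in the gas phase. The blind forecast of 1.5 kcal/mol for the reaction energy in electronic energy between the separate, relaxed molecules of the two sides at ωB97M-V/def2-TZVP//B3LYP-D3(BJ)/def2-SVP in the gas phase lies 1.6 kcal/mol over the calculated value and counts as a hit.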